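`C[N+:4](C)([C@@H:9](c1ccccc1)[CH:8]=[CH2:5])[O-:1]`

The two amine oxides compared here differ in one group. In each, N4 bears two methyl groups, the oxide oxygen O1 and the carbon C9, and C9 carries a vinyl unit made of C8 and the terminal C5. The change sits on C9 itself, an atom that loses a bond. The phenyl member is drawn as `C[N+:4](C)([C@@H:9](c1ccccc1)[CH:8]=[CH2:5])[O-:1]>>C[N:4](C)[O:1][CH2:5]/[CH:8]=[CH:9]/c1ccccc1`, and the dimethoxymethyl member as `COC(OC)[C@H:9]([CH:8]=[CH2:5])[N+:4](C)(C)[O-:1]>>COC(OC)/[CH:9]=[CH:8]/[CH2:5][O:1][N:4](C)C`. In both drawings C5-O1 forms and C9-N4 breaks in the same step. C8-C9 rises to a double bond, and C5-C8 drops to a single bond.

The forecaster pictured C9 with partial positive character at the transition state. The forecaster reasoned that a phenyl ring should conjugate with the developing allylic system and spread any electron deficiency at C9. It reasoned that the same ring should also prefigure the conjugation of the product. The forecaster argued that the two oxygens of the dimethoxymethyl group would withdraw electron density from C9 and would destabilize that cationic character. It also expected that group to have no pi system to share with the forming double bond. The forecaster concluded that the phenyl member would have the lower barrier by a moderate margin.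

Energies are given in electronic energy at ωB97M-V/def2-TZVP//B3LYP-D3(BJ)/def2-SVP in the gas phase and a barrier is counted from the reactant at its lowest located minimum, unless something else is named. In the calculation, the barrier in electronic energy above the reactant at its lowest located minimum at ωB97M-V/def2-TZVP//B3LYP-D3(BJ)/def2-SVP in the gas phase of the phenyl member lies 4.4 kcal/mol below that of the dimethoxymethyl member. The blind forecast that the phenyl member would have the lower barrier holds: the barrier in electronic energy above the reactant at its lowest located minimum at ωB97M-V/def2-TZVP//B3LYP-D3(BJ)/def2-SVP in the gas phase for the phenyl member, 15.5 kcal/mol, is lower than that for the dimethoxymethyl member, 19.9 kcal/mol. On the margin, the blind forecast of 3.0 kcal/mol for the gap by which the phenyl member would lie below the other, both barriers taken in electronic energy above the reactant at its lowest located minimum at ωB97M-V/def2-TZVP//B3LYP-D3(BJ)/def2-SVP in the gas phase, came out 1.4 kcal/mol too small, which counts as a hit.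

At the end of the path, the reaction energy in electronic energy between the reactant and the product, each at its lowest located minimum at ωB97M-V/def2-TZVP//B3LYP-D3(BJ)/def2-SVP in the gas phase for the dimethoxymethyl member, -11.5 kcal/mol, is higher than that for the phenyl member, -14.3 kcal/mol.

What do the two transition states look like? Charges are IAO charges and bond orders are Wiberg bond orders in the IAO basis, at B3LYP-D3(BJ)/def2-SVP. The varied group stands on C9. The bond to ask about now is C9-N4: C9-N4 at the transition state of the dimethoxymethyl member, 2.15 Å, is longer than that bond at the transition state of the phenyl member, 2.01 Å. The new bond lies at the far end of the vinyl unit, and C5-O1 at the transition state of the dimethoxymethyl member, 2.27 Å, is shorter than that bond at the transition state of the phenyl member, 2.66 Å. Each member also has its own balance between these two bonds. For the phenyl group, at the transition state of the phenyl member, C5-O1 is less advanced than C9-N4, and the transition state of the phenyl member is early. For the dimethoxymethyl group, at the transition state of the dimethoxymethyl member, C9-N4 is further along than C5-O1, and the transition state of the dimethoxymethyl member is central.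

The charges come next, beginning with the atoms of the forming bond: the charge on O1 at the transition state of the dimethoxymethyl member, -0.47 e, is more positive than that at the transition state of the phenyl member, -0.53 e, and the charge on C5 at the transition state of the phenyl member, -0.24 e, is more negative than that at the transition state of the dimethoxymethyl member, -0.20 e. C9 is the atom that carries the varied group, and the charge on C9 at the transition state of the dimethoxymethyl member, -0.14 e, is more negative than that at the transition state of the phenyl member, -0.11 e. Both charges are negative, so by this measure the forecaster's picture of a partially positive C9 does not hold. N4 stands at the other end of the breaking bond, and the charge on N4 at the transition state of the dimethoxymethyl member, 0.19 e, is more negative than that at the transition state of the phenyl member, 0.23 e.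

Does the charge on N4 at the transition state go along with the barrier in this pair?

In this pair the lower barrier in electronic energy above the reactant at its lowest located minimum at ωB97M-V/def2-TZVP//B3LYP-D3(BJ)/def2-SVP in the gas phase goes with the more positive charge on N4 at the transition state.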